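`[H]/[O+:9]=[C-:7]\C.C[CH:1](N)[OH:8]`

Five atoms make up the ring at the saddle point in which the bonds change: C7, H1, C1, O8 and H8. C7 belongs to one molecule, `[H]/[O+:9]=[C-:7]\C`, where it is drawn with a negative formal charge next to a positively charged O9. The other four belong to `C[CH:1](N)[OH:8]`, where C1 carries H1, an amino group, a methyl group and the hydroxyl oxygen O8, which in turn carries H8.

What has to happen inside that ring? C7 takes up both hydrogens, one from each side. The bonds C7-H1 and C7-H8 form. The bonds H1-C1 and H8-O8 break. C1 and O8, each left without its hydrogen, remain joined, and C1-O8 rises to a double bond. On the other molecule, C7-O9 drops to a single bond as the formal charges vanish. The products are `CC(N)=O` and `CCO`. The whole change, with its labels, is `[H]/[O+:9]=[C-:7]\C.C[CH:1](N)[OH:8]>>C[C:1](N)=[O:8].C[CH2:7][OH:9]`.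

On which structures do the energies rest? The saddle point and the minima on both sides were optimised at B3LYP-D3(BJ)/def2-SVP in the gas phase. Every other level named below is a single point on those same structures. A convention is needed at this point: unless something else is named, an energy here is an electronic energy at B3LYP-D3(BJ)/def2-SVP in the gas phase, and a barrier is counted from the separated molecules.

How high is the barrier at the level of the geometries? The calculation gives a barrier in electronic energy above the separated molecules at B3LYP-D3(BJ)/def2-SVP in the gas phase that comes to 3.7 kcal/mol.

What do the other three levels give for the same saddle point? The calculation gives a barrier in electronic energy above the separated molecules at B3LYP/def2-SVP//B3LYP-D3(BJ)/def2-SVP in the gas phase that comes to 7.7 kcal/mol. Next in the order of the names comes a barrier in electronic energy above the separated molecules at M06-2X/def2-TZVP//B3LYP-D3(BJ)/def2-SVP in the gas phase that comes to 12.7 kcal/mol. The remaining level yields a barrier in electronic energy above the separated molecules at ωB97M-V/def2-TZVP//B3LYP-D3(BJ)/def2-SVP in the gas phase that comes to 13.0 kcal/mol.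

How do the two sides of the reaction stand to each other in energy? At the level of the geometries the calculation gives a reaction energy in electronic energy between the separate, relaxed molecules of the two sides at B3LYP-D3(BJ)/def2-SVP in the gas phase that comes to -73.7 kcal/mol. The second level gives a reaction energy in electronic energy between the separate, relaxed molecules of the two sides at B3LYP/def2-SVP//B3LYP-D3(BJ)/def2-SVP in the gas phase that comes to -73.9 kcal/mol. Then comes a reaction energy in electronic energy between the separate, relaxed molecules of the two sides at M06-2X/def2-TZVP//B3LYP-D3(BJ)/def2-SVP in the gas phase that comes to -70.6 kcal/mol. The remaining level gives a reaction energy in electronic energy between the separate, relaxed molecules of the two sides at ωB97M-V/def2-TZVP//B3LYP-D3(BJ)/def2-SVP in the gas phase that comes to -69.3 kcal/mol.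

How much does the barrier move against the level of the geometries? By the calculation, going from B3LYP-D3(BJ)/def2-SVP to B3LYP/def2-SVP//B3LYP-D3(BJ)/def2-SVP, in electronic energy in the gas phase, raises the barrier, counted from the separated molecules, by 4.0 kcal/mol. For the next level, going from B3LYP-D3(BJ)/def2-SVP to M06-2X/def2-TZVP//B3LYP-D3(BJ)/def2-SVP, in electronic energy in the gas phase, raises the barrier, counted from the separated molecules, by 9.0 kcal/mol. For the remaining one, going from B3LYP-D3(BJ)/def2-SVP to ωB97M-V/def2-TZVP//B3LYP-D3(BJ)/def2-SVP, in electronic energy in the gas phase, raises the barrier, counted from the separated molecules, by 9.2 kcal/mol.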